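All four paths start from the same two molecules and end in the same kind of ring. The dipole is `COC(=O)C[N+:3](=[CH2:1])[O-:5]`: N3 carries the formal positive charge and stands between the methylene end C1, joined to it by a double bond, and O5, which carries the formal negative charge. N3 also bears a side chain that ends in the ester group. The alkene is `CC/[CH:9]=[CH:2]/C`, whose double bond C2-C9 has a methyl group on C2 and an ethyl group on C9.

What must happen to them on every path? Two bonds form, one at C1 and one at O5, each to a carbon of the alkene. C2-C9 drops to a single bond, C1-N3 drops to a single bond, and C1, N3, O5, C2 and C9 close a ring of five atoms. One way of drawing the whole change is `COC(=O)C[N+:3](=[CH2:1])[O-:5].CC/[CH:9]=[CH:2]/C>>CC[C@@H:9]1[O:5][N:3](CC(=O)OC)[CH2:1][C@H:2]1C`.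

Where is the fork? It lies in which alkene carbon goes to which end of the dipole. In one orientation the new bonds are C1-C2 and O5-C9, with the methyl-bearing carbon at carbon, and the endo path gives `CC[C@@H:9]1[O:5][N:3](CC(=O)OC)[CH2:1][C@H:2]1C`. In the other orientation the new bonds are C1-C9 and O5-C2, with the methyl-bearing carbon at oxygen, and the endo path gives `CC[C@H]1CN(CC(=O)OC)O[C@@H]1C`. Each orientation has an endo and an exo path, named with the methyl group as the reference.

That leaves three open questions. How far have the new bonds come at each transition state? What barrier does each path have? Can the calculation tell the paths apart?

For the transition states that come next, the bond orders are of Wiberg's kind, in the IAO basis, at B3LYP-D3(BJ)/def2-SVP.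

Start with the orientation that joins C1 to C2, in its endo form. The optimised structure has C1-C2 at 2.15 Å and O5-C9 at 2.19 Å at the transition state of the endo methyl-bearing carbon at carbon path. The two forming bonds have made 37% of their change in bond order on average, with a synchronicity of 0.89 at the transition state of the endo methyl-bearing carbon at carbon path.

Now the endo form of the other orientation, which joins C1 to C9. Its saddle point shows C1-C9 at 2.17 Å and O5-C2 at 2.17 Å at the transition state of the endo methyl-bearing carbon at oxygen path. The two forming bonds have made 36% of their change in bond order on average, with a synchronicity of 0.91 at the transition state of the endo methyl-bearing carbon at oxygen path.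

The exo forms remain, again one for each orientation. With C1 joined to C2, the calculation has C1-C2 at 2.19 Å and O5-C9 at 2.18 Å at the transition state of the exo methyl-bearing carbon at carbon path. The two forming bonds have made 36% of their change in bond order on average, with a synchronicity of 0.93 at the transition state of the exo methyl-bearing carbon at carbon path.

With C1 joined to C9, the optimised structure has C1-C9 at 2.15 Å and O5-C2 at 2.20 Å at the transition state of the exo methyl-bearing carbon at oxygen path. The two forming bonds have made 36% of their change in bond order on average, with a synchronicity of 0.89 at the transition state of the exo methyl-bearing carbon at oxygen path.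

What barrier does each path have? Unless the sentence names something else, read every energy as electronic energy at ωB97M-V/def2-TZVP on geometries from B3LYP-D3(BJ)/def2-SVP in the gas phase and every barrier as measured from the separated molecules. In rising order of the barrier in electronic energy above the separated molecules at ωB97M-V/def2-TZVP//B3LYP-D3(BJ)/def2-SVP in the gas phase: the exo methyl-bearing carbon at oxygen path, 12.2 kcal/mol, and the endo methyl-bearing carbon at carbon path, 12.6 kcal/mol, about the same; the exo methyl-bearing carbon at carbon path, 13.8 kcal/mol, and the endo methyl-bearing carbon at oxygen path, 14.2 kcal/mol, about the same.

Which of these can be told apart? For one pair, the barrier in electronic energy above the separated molecules at ωB97M-V/def2-TZVP//B3LYP-D3(BJ)/def2-SVP in the gas phase of the exo methyl-bearing carbon at oxygen path and that of the endo methyl-bearing carbon at carbon path lie 0.4 kcal/mol apart, which counts as about the same. On that pair, the exo methyl-bearing carbon at oxygen path and the endo methyl-bearing carbon at carbon path lie too close to name a winner.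

Two further comparisons start from the same exo path. Within the orientation with the methyl-bearing carbon at oxygen, the barrier in electronic energy above the separated molecules at ωB97M-V/def2-TZVP//B3LYP-D3(BJ)/def2-SVP in the gas phase of the exo methyl-bearing carbon at oxygen path lies 2.0 kcal/mol below that of the endo methyl-bearing carbon at oxygen path. Across the two exo forms, the barrier in electronic energy above the separated molecules at ωB97M-V/def2-TZVP//B3LYP-D3(BJ)/def2-SVP in the gas phase of the exo methyl-bearing carbon at carbon path lies 1.6 kcal/mol above that of the exo methyl-bearing carbon at oxygen path. The series as a whole has a range of 2.0 kcal/mol between the lowest and the highest value of the barrier in electronic energy above the separated molecules at ωB97M-V/def2-TZVP//B3LYP-D3(BJ)/def2-SVP in the gas phase in the series.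

Where do the saddle points stand along their paths? In the calculation, the transition state is early in all four paths.

And the products of the four paths? In rising order of the reaction energy in electronic energy between the separate, relaxed molecules of the two sides at ωB97M-V/def2-TZVP//B3LYP-D3(BJ)/def2-SVP in the gas phase: the endo methyl-bearing carbon at oxygen path, -38.9 kcal/mol, and the exo methyl-bearing carbon at oxygen path, -38.9 kcal/mol, and the endo methyl-bearing carbon at carbon path, -38.4 kcal/mol, and the exo methyl-bearing carbon at carbon path, -38.4 kcal/mol, about the same.

One further pair of barriers concerns the exo path with the methyl-bearing carbon at oxygen and the endo path with it at carbon. The exo path has a barrier of 6.5 kcal/mol in electronic energy above the separated molecules at B3LYP-D3(BJ)/def2-SVP in the gas phase on the exo methyl-bearing carbon at oxygen path. The endo path has a barrier of 6.7 kcal/mol in electronic energy above the separated molecules at B3LYP-D3(BJ)/def2-SVP in the gas phase on the endo methyl-bearing carbon at carbon path.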